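`C[C@@:7]12[C@H](C=O)[C@@H](C(F)(F)F)[C@@H:1]([CH:6]=[N:5]1)[N:8]=[N:9]2`

Two bonds have to break, C7-N9 and N8-C1, and dinitrogen leaves the bicyclic reactant. Around them the other bonds of the reacting atoms change: C7-N5 rises to a double bond, C1-C6 rises to a double bond, C6-N5 drops to a single bond, and N9-N8 becomes the triple bond of the departing molecule. What stays behind is a six-membered ring holding one nitrogen. The two members differ in one group on the ring carbon bonded to C1: the trifluoromethyl member `C[C@@:7]12[N:5]=[CH:6][C@@H:1]([N:8]=[N:9]1)[C@H](C(F)(F)F)[C@H]2C=O` carries a trifluoromethyl group there, and the ethyl member `CC[C@@H]1[C@@H:1]2[CH:6]=[N:5][C@@:7](C)([N:9]=[N:8]2)[C@H]1C=O` carries an ethyl group. That ring carbon keeps all its bonds through the step, while its neighbour C1 is one end of the breaking bond N8-C1. The changed group therefore stands next to a reacting atom. The methyl group on C7 and the aldehyde group on the ring carbon bonded to C7 are common to both members. Does the exchange alter the barrier, and in which direction? Does it reach N8-C1, the breaking bond nearest the group, or C7-N9, at the other bridgehead? Where does each member end? Barriers are counted from the reactant at its lowest located minimum; unless something else is named they are given in electronic energy, in the gas phase, at ωB97M-V/def2-TZVP//B3LYP-D3(BJ)/def2-SVP. For the barrier of this step, going from the ethyl member to the trifluoromethyl member lowers the barrier in electronic energy above the reactant at its lowest located minimum at ωB97M-V/def2-TZVP//B3LYP-D3(BJ)/def2-SVP in the gas phase by 1.2 kcal/mol, from 11.1 kcal/mol to 9.9 kcal/mol. The two transition states come next, taken bond by bond. Bond orders are Wiberg bond orders in the IAO basis, at B3LYP-D3(BJ)/def2-SVP. How far has N8-C1, the bond beside the changed group, come in each member, and where does C7-N9 stand beside it? In the calculation, N8-C1 and C7-N9 are about equally far along at the transition state of the trifluoromethyl member, and C7-N9 and N8-C1 are about equally far along at the transition state of the ethyl member. In the optimised structures, C7-N9 at the transition state of the trifluoromethyl member, 1.81 Å, and N8-C1, 1.83 Å, are about the same, and C7-N9 at the transition state of the ethyl member, 1.82 Å, and N8-C1, 1.83 Å, are about the same. Across the pair, the two members are about the same in the C7-N9 distance, the N8-C1 distance, the share of its change in bond order that C7-N9 has made and the share of its change in bond order that N8-C1 has made, all at the transition state. Along the path, the transition state is early in both members. Both members end as dinitrogen and the six-membered ring with its double bonds at C7-N5 and C1-C6. For these two ends of the step, the reaction energy in electronic energy between the separate, relaxed molecules of the two sides at ωB97M-V/def2-TZVP//B3LYP-D3(BJ)/def2-SVP in the gas phase for the ethyl member, -33.7 kcal/mol, is higher than that for the trifluoromethyl member, -36.3 kcal/mol. Two barriers remain to be set beside the ones above. The ethyl member has a barrier of 7.6 kcal/mol in electronic energy above the reactant at its lowest located minimum at B3LYP-D3(BJ)/def2-SVP in the gas phase for the ethyl member. The trifluoromethyl member has a barrier of 6.6 kcal/mol in electronic energy above the reactant at its lowest located minimum at B3LYP-D3(BJ)/def2-SVP in the gas phase for the trifluoromethyl member.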